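`C/[N:3]=[N+:9](\C)[N-:2]c1ccccc1Cl.[CH:8]#[CH:6]`

Notes to self on the two bonds to make, N3-C8 and N2-C6, in this step: `C/[N:3]=[N+:9](\C)[N-:2]c1ccccc1Cl.[CH:8]#[CH:6]>>C[N:3]1[N:9](C)[N:2](c2ccccc2Cl)[CH:6]=[CH:8]1`.

The step drawn here, read from left to right, is a 1,3-dipolar cycloaddition of an azimine to an alkyne.

On the left, the azimine `C/[N:3]=[N+:9](\C)[N-:2]c1ccccc1Cl` is an open chain of three nitrogens: N3, N9 and N2. N3 carries a methyl group and is double-bonded to N9. N9 is the central nitrogen; it carries the second methyl group and the formal plus charge. N2 is the other chain end, with the formal minus charge, and it carries a phenyl ring with chlorine on the ring carbon next to the point of attachment. The partner is acetylene, `[CH:8]#[CH:6]`: C8 and C6 are joined by a triple bond, and each bears one hydrogen.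

On the right, `C[N:3]1[CH:8]=[CH:6][N:2](c2ccccc2Cl)[N:9]1C` is a neutral five-membered ring of three nitrogens and two carbons. Its atoms run N3, N9, N2, C6, C8. Nothing is drawn as breaking: N3-N9 drops to a single bond, and C8-C6, triple in the alkyne, is the one double bond of the ring. The formal charges on N9 and N2 are gone.

A reaction energy is the difference between the separate, relaxed molecules of the two sides; both levels are run on one set of geometries, from B3LYP-D3(BJ)/def2-SVP; electronic energies in the gas phase are used throughout. The reaction energy of this step is -57.4 kcal/mol at B3LYP-D3(BJ)/def2-SVP, -49.4 kcal/mol at B3LYP-D3(BJ)/def2-TZVP; that is a shift of +8.0 kcal/mol. Within the class, over 413 counted steps, the median shift is +9.5 kcal/mol, with eight of ten between +7.8 kcal/mol and +11.4 kcal/mol; this step is among those counted and lies inside that span. Given a further step of the class, add 9.5 kcal/mol to its reaction energy at B3LYP-D3(BJ)/def2-SVP to estimate the one at B3LYP-D3(BJ)/def2-TZVP; 1.9 kcal/mol is the margin, that span's farthest reach from its median; the margin tells how well the one level can stand in for the other in this class, not how accurate either is. Worked on this step, -57.4 kcal/mol plus 9.5 kcal/mol makes -47.9 kcal/mol, where B3LYP-D3(BJ)/def2-TZVP gives -49.4 kcal/mol, a gap of 1.5 kcal/mol, inside the margin.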